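At the reactant end two molecules lie side by side, with every bond as drawn: `C[CH:8]=[N+:9]=[N-:3]` and `CN(C)[CH:6]=[CH2:4]`. In the first, C8 carries a methyl group and is joined to N9, which is joined in turn to the terminal N3. In the second, C6 bears the dimethylamino group and is doubly bonded to the methylene carbon C4.

The product is `CN(C)[C@H:6]1[C@H:8](C)[N:9]=[N:3][CH2:4]1`, a ring of five atoms. Reading the ring round gives the list of changes. C8-C6 forms and N3-C4 forms. C8-N9 drops to a single bond, and C6-C4 drops to a single bond as well. The methyl group on C8 and the dimethylamino group on C6 end up on neighbouring ring carbons.

Three things are open. Where do the atoms stand at the start of the stretch in which the bonds change, and what does the energy amount to there? How high is the top of the path? Do the two new bonds close one after the other or side by side?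

Two conventions come in here. For the energies, barriers are counted from the complex of the two partners; unless something else is named they are given in electronic energy, in the gas phase, at B3LYP-D3(BJ)/def2-SVP. For the bonds, the charges are IAO charges and the bond orders are of Wiberg's kind, in the IAO basis.

What is there to look at near the start of the stretch? The two contacts between the molecules, carbon to carbon on one side and nitrogen to carbon on the other. In the calculation, at 2% of the stretch of the path in which the bonds change the electronic energy at B3LYP-D3(BJ)/def2-SVP in the gas phase is 10.9 kcal/mol above the complex of the two partners, with C8-C6 at 2.70 Å (bond order 0.05), N3-C4 at 2.59 Å (0.05).

How high does the path go from the complex? The saddle point has the reacting atoms in a ring of five atoms, and for it the calculation finds a barrier in electronic energy above the complex of the two partners at B3LYP-D3(BJ)/def2-SVP in the gas phase that comes to 22.1 kcal/mol. A single-point energy on the same geometry yields a barrier in electronic energy above the complex of the two partners at ωB97M-V/def2-TZVP//B3LYP-D3(BJ)/def2-SVP in the gas phase that comes to 23.6 kcal/mol.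

Where on the stretch does this top lie? By the computed path, the transition state comes at 41% of the stretch of the path in which the bonds change.

What is the order of the two new bonds? The carbon end and the nitrogen end of the first molecule each meet a different carbon of the second, and the drawn structures leave the sequence open. Followed through the bond orders, along the path C8-C6 and N3-C4 change together.

What remains is the product end. The things to look at there are again the two contacts, now as ring bonds, and the energy against the complex. Close to the end of the stretch, at 99% of the stretch of the path in which the bonds change the electronic energy at B3LYP-D3(BJ)/def2-SVP in the gas phase is 14.2 kcal/mol below the complex of the two partners, with C8-C6 at 1.66 Å (bond order 0.91), N3-C4 at 1.60 Å (0.93).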